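The question is how high the barrier of the step `C[C:2](C)([S@+:5]([CH2-:3])[C:6](F)(F)F)[CH3:8]>>F[C:6](F)(F)[S:5][CH3:3].C[C:2](C)=[CH2:8]` lies and what its transition state looks like.

On seeing the structures, the forecaster thought that the ylide carbon C3 would serve as a strong internal base. It reasoned that H8 would be only mildly acidic because it belonged to a methyl group beside a quaternary carbon, and that this would keep the barrier from being very low. The forecaster argued that the C2-S5 bond to a tertiary carbon would be weak and ready to release the alkene. It reasoned that the formal charges of the reactant would collapse into two neutral closed-shell molecules, so the step should run strongly downhill. The forecaster judged that the trifluoromethyl group on sulfur would blunt the basicity of C3 and raise the barrier a little, but that it would also make the departing sulfur more comfortable as a neutral sulfide. The forecaster concluded that these influences would balance out to give its figure for the barrier. For the geometry it expected H8 to stand roughly between C8 and C3, slightly closer to C8, with C2-S5 already clearly stretched. It concluded that a strongly exothermic step through a constrained ring of five atoms would give a transition state best described as central.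

Now the structures as drawn. S5 carries the positive charge and is bonded to three carbons: C2 of the tert-butyl group, C6 of the trifluoromethyl group and the methylene carbon C3, which carries the negative charge. H8 sits on C8, one of the methyl carbons of the tert-butyl group. Three bonds are drawn to change: H8-C3 forms, while H8-C8 and C2-S5 break. In the same step C8-C2 rises to a double bond, and the two products are a sulfide and an alkene.

The step drawn here, read from left to right, is an alpha',beta elimination of a free sulfonium ylide over five centres, the ylide carbon taking the beta hydrogen, giving an alkene and a sulfide.

The energies come next. Unless the sentence names something else, read every energy as electronic energy with zero-point energy at B3LYP-D3(BJ)/def2-TZVP on geometries from B3LYP-D3(BJ)/def2-SVP in the gas phase and every barrier as measured from the reactant at its lowest located minimum. Across the whole step, the calculation has a reaction energy that comes to -34.9 kcal/mol between the separate, relaxed molecules of the two sides, in electronic energy with zero-point energy at B3LYP-D3(BJ)/def2-TZVP//B3LYP-D3(BJ)/def2-SVP in the gas phase. On the way there the reactant has to pass an 11.9 kcal/mol barrier above the reactant at its lowest located minimum, in electronic energy with zero-point energy at B3LYP-D3(BJ)/def2-TZVP//B3LYP-D3(BJ)/def2-SVP in the gas phase. The blind forecast of 21.0 kcal/mol for the barrier in electronic energy with zero-point energy above the reactant at its lowest located minimum at B3LYP-D3(BJ)/def2-TZVP//B3LYP-D3(BJ)/def2-SVP in the gas phase proved 9.1 kcal/mol too high.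

The geometry of the saddle point follows, bond by bond. The bond that H8 leaves starts from an H8-C8 distance of 1.10 Å at the reactant end of the path, and the transition state has an H8-C8 distance of 1.19 Å at the transition state. The forecast of 1.36 Å for H8-C8 proved 0.17 Å too long. The new bond to the ylide carbon has to reach an H8-C3 distance of 1.10 Å at the product end of the path, and the transition state stands at an H8-C3 distance of 1.80 Å at the transition state. The forecast of 1.42 Å for H8-C3 proved 0.38 Å too short. The bond to sulfur begins with a C2-S5 distance of 1.91 Å at the reactant end of the path, and the optimised saddle point has a C2-S5 distance of 2.44 Å at the transition state.

Lengths alone leave open how much of each bond remains. By bond order is meant the Wiberg bond order in the IAO basis, by charge the IAO charge, at B3LYP-D3(BJ)/def2-SVP. The three bonds drawn to change stand at a bond order of 0.21 for H8-C3 at the transition state, a bond order of 0.73 for H8-C8 and a bond order of 0.35 for C2-S5. The bonds around them show a bond order of 1.20 for C8-C2, a bond order of 1.23 for C3-S5 and a bond order of 0.89 for S5-C6.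

What do the two atoms of the ylide unit carry? The sulfur starts with 0.65 e on S5 at the reactant end of the path, and the transition state has 0.39 e on S5 at the transition state. The methylene carbon starts with -0.77 e on C3 at the reactant end of the path, and the transition state has -0.66 e on C3 at the transition state.

How far has each bond come at the saddle point? H8-C3 has made 22% of its change in bond order, and H8-C8 has made 23% of its change in bond order. C2-S5 has made 56% of its change in bond order. H8-C8 and H8-C3 are about equally far along at the transition state, and at the transition state, C2-S5 is further along than H8-C8. The three forming and breaking bonds have made 34% of their change in bond order on average at the transition state. The blind forecast that the transition state would be central does not hold: the transition state is early.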